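As drawn, `COC(=O)[CH-:2][S@@+:7](C)[CH2:6][CH:8]=[CH2:5]>>COC(=O)[C@@H:2]([CH2:5][CH:8]=[CH2:6])[S:7]C` places a methyl ester group and one hydrogen on C2, the carbon with the formal negative charge, and joins that carbon to S7, the sulfur with the formal positive charge. As drawn, from left to right, this step is a [2,3]-sigmatropic rearrangement of an allylic sulfonium or ammonium ylide. S7 carries three carbon substituents: C2, a methyl group, and the methylene carbon C6 of an allyl group. With its lone pair, S7 is a stereocentre in the reactant, and the structure specifies its configuration. C6 bears two hydrogens and is joined to C8, an alkene carbon with one hydrogen. C8 is joined by a double bond to C5, a terminal methylene carbon with two hydrogens. The reacting atoms lie in an open chain that runs from C2 through S7, C6 and C8 to C5, and the chain ends, C2 and C5, are unbonded in the reactant. The C6-S7 bond breaks. A new bond, C5-C2, forms between the chain ends. C5-C8 drops to a single bond, and C8-C6 rises to a double bond, which leaves C6 as the terminal methylene carbon of the alkene. C2-S7 remains a single bond, and the bonds to the ester group and to the methyl group on sulfur are unchanged. The product carries no formal charges: S7 is a thioether sulfur bearing C2 and the methyl group, and C2 is a stereocentre with hydrogen, the ester group, S7 and C5. Gas phase, electronic energies, barriers from the reactant at its lowest located minimum; the geometries come from B3LYP-D3(BJ)/def2-SVP. From B3LYP-D3(BJ)/def2-SVP to ωB97M-V/def2-TZVP this step's barrier goes from 10.1 kcal/mol to 17.3 kcal/mol: by +7.2 kcal/mol. Over 31 steps of the class, computed alike, that change has a median of +6.3 kcal/mol; its middle eight tenths run from +4.0 kcal/mol to +8.8 kcal/mol: this step lies inside that span. What to allow for on a next step of this class computed alike: 2.5 kcal/mol around the barrier at B3LYP-D3(BJ)/def2-SVP with the class's median added, as in eight of ten or more of these steps. On this step itself 10.1 kcal/mol with the median added gives 16.4 kcal/mol, 0.9 kcal/mol from the 17.3 kcal/mol at ωB97M-V/def2-TZVP: within that allowance; taken as it is, the barrier at B3LYP-D3(BJ)/def2-SVP misses that at ωB97M-V/def2-TZVP by 7.2 kcal/mol; this step is one of the 31 steps counted.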